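Student: When someone quotes "the barrier" for this step, which number is that?

Tutor: Begin with the bonds that have to be made and broken, which you can read off `C/[CH:5]=[CH:3]/[CH:1]=[CH2:9].COC[CH:6]=[S:8]>>COC[C@H:6]1[C@@H:5](C)[CH:3]=[CH:1][CH2:9][S:8]1`. C5-C6 forms and C9-S8 forms. C6-S8 drops to a single bond, C5-C3 drops to a single bond, C1-C9 drops to a single bond, and C3-C1 rises to a double bond. C5 carries the methyl group and C6 carries the methoxymethyl group. The product holds a ring of six atoms, with S8 joined to both C6 and C9.

The step drawn here, read from left to right, is a hetero-Diels-Alder reaction of a diene with a thiocarbonyl compound.

Between these two ends lies a saddle point. How high does it stand, and what becomes of that height when the kind of energy changes?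

We need a convention before any energy: unless something else is named, barriers are counted from the separated molecules and given in electronic energy, in the gas phase, at ωB97M-V/def2-TZVP//B3LYP-D3(BJ)/def2-SVP. On that footing the step has a barrier that comes to 8.4 kcal/mol in electronic energy above the separated molecules at ωB97M-V/def2-TZVP//B3LYP-D3(BJ)/def2-SVP in the gas phase. That is our starting point, and each new term gives a new quote for the same saddle point.

Zero-point energy is the vibrational energy that a molecule keeps even at absolute zero. With that term included, the calculation arrives at a barrier that comes to 10.4 kcal/mol in electronic energy with zero-point energy above the separated molecules at ωB97M-V/def2-TZVP//B3LYP-D3(BJ)/def2-SVP in the gas phase. Enthalpy is the next kind, and there the step has a barrier that comes to 9.5 kcal/mol in enthalpy above the separated molecules at ωB97M-V/def2-TZVP//B3LYP-D3(BJ)/def2-SVP in the gas phase.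

Now take free energy, where the same saddle point carries a barrier that comes to 23.8 kcal/mol in free energy (harmonic, 1 atm) above the separated molecules at ωB97M-V/def2-TZVP//B3LYP-D3(BJ)/def2-SVP in the gas phase. The low modes can get their own treatment, and then the step has a barrier that comes to 24.2 kcal/mol in free energy (low modes after Grimme, 1 atm) above the separated molecules at ωB97M-V/def2-TZVP//B3LYP-D3(BJ)/def2-SVP in the gas phase.

The standard state is the remaining choice. With the harmonic treatment, the step has a barrier that comes to 21.9 kcal/mol in free energy (harmonic, 1 M) above the separated molecules at ωB97M-V/def2-TZVP//B3LYP-D3(BJ)/def2-SVP in the gas phase. With the low modes treated on their own, the computed value is a barrier that comes to 22.3 kcal/mol in free energy (low modes after Grimme, 1 M) above the separated molecules at ωB97M-V/def2-TZVP//B3LYP-D3(BJ)/def2-SVP in the gas phase.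

So each of these is a barrier of one saddle point, and a quote is complete once it names its kind of energy, its zero, its level and its medium.

Where does the step lead?

The step has a reaction energy of -34.0 kcal/mol in electronic energy between the minima at the two ends of the path at B3LYP-D3(BJ)/def2-SVP in the gas phase.

It also shows a reaction energy of -38.3 kcal/mol in electronic energy between the minima at the two ends of the path at ωB97M-V/def2-TZVP//B3LYP-D3(BJ)/def2-SVP in the gas phase.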